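A blind forecaster could see the structures of the step and which bonds change, while every number of the calculation would stay hidden from it. The step as drawn is `C[C:8]1=[C:4](c2cccc([N+](=O)[O-])c2)[CH2:5][O:9][S@:2](=O)[CH2:1]1>>C[C:8]([C:4](c1cccc([N+](=O)[O-])c1)=[CH2:5])=[CH2:1].O=[S:2]=[O:9]`. The step drawn here, read from left to right, is a retro-hetero-Diels-Alder loss of sulfur dioxide from a sultine to a diene.

The sultine is a six-membered ring, running from C8 through C4, C5, O9 and S2 to C1 and back to C8. A methyl group stands on C8, a nitrophenyl group stands on C4, and S2 carries a further oxygen outside the ring. The ring double bond joins C8 and C4. C1-S2 and C5-O9 break, so S2 leaves with its two oxygens as sulfur dioxide. C8-C4 drops to a single bond, and C1-C8 and C4-C5 rise to double bonds, so the organic fragment is a diene with two methylene ends. O9-S2 rises to a double bond in the departing sulfur dioxide.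

The forecaster reasoned that the carbon-sulfur bond was long and weak. It reasoned that a soft, polarizable sulfur atom would let this bond stretch a great deal. The forecaster judged that the carbon-oxygen bond was shorter and stiffer and would stretch only moderately. Both lengths at the saddle point were guessed on these terms. For the barrier, the forecaster thought that the methyl and nitrophenyl groups would stabilize the developing diene. The forecaster thought that the nitrophenyl group could accept some density from the forming pi system. That help should lower the barrier somewhat. The forecaster judged sultines of this type to be fragile. For the position of the saddle point, the forecaster reasoned that the forward cycloaddition would have an early transition state. The reverse step should then be moderately advanced. The forecaster concluded that the transition state would be central along the path.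

Energies are given in free energy (low modes after Grimme, 1 M) at B3LYP-D3(BJ)/def2-TZVP//B3LYP-D3(BJ)/def2-SVP in the gas phase, unless something else is named, and a barrier is counted from the minimum at the reactant end of the path. The calculation gives an 11.5 kcal/mol barrier in free energy (low modes after Grimme, 1 M) above the minimum at the reactant end of the path at B3LYP-D3(BJ)/def2-TZVP//B3LYP-D3(BJ)/def2-SVP in the gas phase. The blind forecast of 20.0 kcal/mol for the barrier in free energy (low modes after Grimme, 1 M) above the minimum at the reactant end of the path at B3LYP-D3(BJ)/def2-TZVP//B3LYP-D3(BJ)/def2-SVP in the gas phase was 8.5 kcal/mol too high. Next comes a reaction energy of -4.9 kcal/mol in free energy (low modes after Grimme, 1 M) between the minima at the two ends of the path at B3LYP-D3(BJ)/def2-TZVP//B3LYP-D3(BJ)/def2-SVP in the gas phase.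

The optimised saddle point is endo, and its reacting atoms form a ring of six. The sulfur side of the ring begins at a C1-S2 distance of 1.88 Å at the reactant end of the path and stands at a C1-S2 distance of 2.22 Å at the transition state. The forecast of 2.50 Å for C1-S2 was 0.28 Å too long. The oxygen side of the ring runs from a C5-O9 distance of 1.45 Å at the reactant end of the path to a C5-O9 distance of 2.00 Å at the transition state. The forecast of 2.05 Å for C5-O9 was 0.05 Å too long, which counts as a hit.

By bond order is meant the Wiberg bond order in the IAO basis, by charge the IAO charge, at B3LYP-D3(BJ)/def2-SVP. The two breaking bonds show a C1-S2 bond order of 0.45 at the transition state and a C5-O9 bond order of 0.38. The carbon framework of the diene shows a C1-C8 bond order of 1.33, a C4-C5 bond order of 1.42 and a C8-C4 bond order of 1.37. The departing sulfur dioxide has an O9-S2 bond order of 1.11.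

The atoms of the ring can be followed by their charges. The methylene carbon bound to sulfur carries -0.40 e on C1 at the reactant end of the path and then -0.35 e on C1 at the transition state. Its partner bound to oxygen carries -0.06 e on C5 at the reactant end of the path and then -0.12 e on C5 at the transition state. The ring oxygen goes from -0.57 e on O9 at the reactant end of the path to -0.69 e on O9 at the transition state. The sulfur atom goes from 1.25 e on S2 at the reactant end of the path to 1.27 e on S2 at the transition state.

How far the two breaking bonds have come is the remaining question. C1-S2 has covered 48% of the way to its product bond order, and C5-O9 has covered 59% of the way to its product bond order. On average the two breaking bonds stand at 53% of their change in bond order, and the computed structure has a synchronicity of 0.90 at the transition state. Along the path the bonds change in one stage. As for the position along the path, the blind forecast that the transition state would be central holds: the saddle point is central.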